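In the reaction as drawn, `COc1cccc([C:4]#[N+:5][CH-:1][C:2](C)=[CH2:6])c1>>COc1cccc([C:4]2=[N:5][CH:1]=[C:2](C)[CH2:6]2)c1`, C4 carries a phenyl ring with a methoxy group meta to the point of attachment, C2 carries a methyl group, and C6 is a terminal methylene end. As drawn, from left to right, this step is a 1,5-electrocyclisation of a C-vinyl nitrile ylide. The reactant is an open chain of five heavy atoms, running C4, N5, C1, C2, C6. C4 is triply bonded to N5, which bears the formal positive charge. C1, a carbon with one hydrogen, bears the formal negative charge and links N5 to C2, and C2 is doubly bonded to C6. The new bond C4-C6 forms between the two ends of this chain. C2-C6 drops to a single bond, C1-C2 rises to a double bond, and C4-N5 is drawn double on the product side. The product `COc1cccc([C:4]2=[N:5][CH:1]=[C:2](C)[CH2:6]2)c1` is neutral and holds a new five-membered ring, in which C6 is a methylene carbon and C4 bears the aryl group. Electronic energies in the gas phase, barriers from the reactant at its lowest located minimum; both levels on geometries from B3LYP-D3(BJ)/def2-SVP. This step's barrier reads 13.1 kcal/mol at M06-2X/def2-TZVP and 10.1 kcal/mol at ωB97M-V/def2-TZVP, a move by -3.0 kcal/mol. In its class, 73 steps computed alike, the same change comes to -2.8 kcal/mol in the median and to between -3.2 kcal/mol and -2.6 kcal/mol in eight of ten: this step lies inside that span. Add the class's median to a barrier at M06-2X/def2-TZVP: in eight of ten or more of these steps the sum lay within 0.4 kcal/mol of the barrier at ωB97M-V/def2-TZVP; on a next step of the class allow for as much. With nothing added this step's barriers at M06-2X/def2-TZVP and at ωB97M-V/def2-TZVP lie 3.0 kcal/mol apart; adding the median gives 10.3 kcal/mol and leaves 0.2 kcal/mol: within the allowance. This step belongs to the 73 steps counted.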